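Notes to self on the fluoro enal plus vinyl ether cycloaddition, exo path. The forecaster thought at once of a six-atom ring closure, with one molecule giving four atoms and the other giving two. Here is the reaction as drawn, with labels: `F[C:7](=[CH2:9])[CH:8]=[O:6].CCO[CH:3]=[CH2:1]>>CCO[C@H:3]1[O:6][CH:8]=[C:7](F)[CH2:9][CH2:1]1`. To fix the names, partner A is `[CH2:9]=[C:7](F)[CH:8]=[O:6]`, which bears O6, C7, C8 and C9, and partner B is `[CH2:1]=[CH:3]OCC`, which bears C1 and C3. Reading the drawing: C9-C1 forms and O6-C3 forms, and these close the six-membered ring of the product `CCO[C@@H:3]1[CH2:1][CH2:9][C:7](F)=[CH:8][O:6]1`. Inside what was partner A, C9-C7 drops to a single bond, C8-O6 drops to a single bond, and C7-C8 rises to a double bond. In what was partner B, C1-C3 drops to a single bond. The fluorine stays on C7 and the ethoxy group stays on C3 throughout.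

Now the forecast, retold briefly. The forecaster reasoned that the ethoxy group on C3 pushes electron density onto C1. It reasoned that the carbonyl group pulls density away from C9. From this the forecaster expected the carbon-carbon contact to organise the saddle point and to be the shorter of the two new contacts there. The forecaster pictured C3 as an incipient cationic centre supported by its ethoxy oxygen, and it expected the oxygen-carbon contact to be still very long. On the energy side, the forecaster argued that the fluorine on C7 should help the match between the two molecules. It expected the electronic part of the barrier to be small, and it expected an entropy cost for joining two molecules to come on top. The forecaster also assumed that the overall reaction would be exergonic. With one bond expected to be only partly made and the other hardly started, the forecaster judged that the saddle point should lie on the reactant side of the path.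

On to the geometry of the optimised saddle point, where the reacting atoms form a ring of six atoms. It is a proper saddle point with a single imaginary frequency of 478i cm-1. The carbon-carbon contact comes out as C9-C1 measuring 1.99 Å at the transition state, against C9-C1 measuring 1.53 Å at the product end of the path. For that distance, the blind forecast of 2.05 Å for C9-C1 at the transition state is 0.06 Å longer than the calculated value and counts as a hit. The other new contact is O6-C3 measuring 2.42 Å, and for reference the finished ring has O6-C3 measuring 1.43 Å at the product end of the path. The blind forecast of 2.70 Å for O6-C3 at the transition state is 0.28 Å longer than the calculated value.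

What moves in the imaginary mode? C9-C1 makes up 90% of the stretching of the two forming bonds in the imaginary mode.

Next question for my own bookkeeping: how far has each bond come in terms of bond order? A convention before anything else: the charges are IAO charges and the bond orders are of Wiberg's kind, in the IAO basis, at B3LYP-D3(BJ)/def2-SVP. For the two new bonds, the bond order of C9-C1 at the transition state, 0.51, is larger than that of O6-C3, 0.17. Put as progress, C9-C1 has covered 51% of the way to its product bond order at the transition state, while O6-C3 has covered 18% of the way to its product bond order. The skeleton of partner A at this point shows C9-C7 with a bond order of 1.35, C7-C8 with a bond order of 1.31 and C8-O6 with a bond order of 1.55. Partner B shows C1-C3 with a bond order of 1.40. Averaging, the two forming bonds have made 35% of their change in bond order on average. Where the saddle point sits on the path: the blind forecast that the transition state would be early holds: this is an early transition state.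

Then the energies. Convention, once: barriers are counted from the separated molecules; unless something else is named they are given in free energy (low modes after Grimme, 1 M), in the gas phase, at ωB97M-V/def2-TZVP//B3LYP-D3(BJ)/def2-SVP. Worth noting for later that the reaction itself has a reaction energy of -15.8 kcal/mol in free energy (low modes after Grimme, 1 M) between the separate, relaxed molecules of the two sides at ωB97M-V/def2-TZVP//B3LYP-D3(BJ)/def2-SVP in the gas phase. The split of the electronic barrier is useful to keep: the 17.0 kcal/mol of electronic energy to distort partner A, the 11.1 kcal/mol of electronic energy to distort partner B and the electronic interaction energy of -15.9 kcal/mol between them add up to the barrier of 12.2 kcal/mol in electronic energy above the separated molecules at B3LYP-D3(BJ)/def2-SVP in the gas phase. I also want the spread over methods on one line: on the geometries optimised at B3LYP-D3(BJ)/def2-SVP, the saddle point's and those of the minima on both sides, the barrier in free energy (low modes after Grimme, 1 M) above the separated molecules in the gas phase comes to 25.2 kcal/mol at B3LYP-D3(BJ)/def2-SVP, 24.8 kcal/mol at B3LYP-D3(BJ)/6-31G(d), 28.6 kcal/mol at B3LYP-D3(BJ)/def2-TZVP, 31.3 kcal/mol at ωB97X-D/6-311+G(d,p) and 33.5 kcal/mol at ωB97M-V/def2-TZVP. As for the height of the barrier, the blind forecast of 26.5 kcal/mol for the barrier in free energy (low modes after Grimme, 1 M) above the separated molecules at ωB97M-V/def2-TZVP//B3LYP-D3(BJ)/def2-SVP in the gas phase lies 7.0 kcal/mol under the calculated value.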